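`c1co[c:7]([N+:8]#[C-:1])n1>>c1co[c:7]([C:1]#[N:8])n1`

`COC(=O)c1cc[c:7]([N+:8]#[C-:1])cc1>>COC(=O)c1cc[c:7]([C:1]#[N:8])cc1`

Read from left to right, both reactions drawn here are of one class: each is a rearrangement of an isocyanide to a nitrile.

The single change between the two structures is the group on N8: the oxazol-2-yl group in the oxazol-2-yl member, the 4-(methoxycarbonyl)phenyl group in the 4-(methoxycarbonyl)phenyl member. Each reactant is a ring bearing an isocyano group. C7, a ring carbon, is bonded to N8, and N8 is triply bonded to the terminal carbon C1; as drawn, N8 carries a formal positive charge and C1 a formal negative charge. In both reactions one bond forms, C7-C1, and one bond breaks, C7-N8. The varied group thus sits directly on N8, an atom that loses a bond, and its own ring atom C7 is a reacting atom. The ring of the oxazol-2-yl member has five members, with the ring oxygen and the ring nitrogen on either side of C7. The ring of the 4-(methoxycarbonyl)phenyl member has six carbon atoms. Its methoxycarbonyl group stands on the ring carbon opposite C7, three bonds from it, and none of its bonds changes. Each product carries a cyano group on C7, attached through C1, with N8 as the terminal atom and no formal charges.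

Two barriers that lie 1.0 kcal/mol or less apart count as too close to call; every barrier below is an electronic energy at B3LYP-D3(BJ)/def2-SVP; the geometries come from the gas phase for both media; both members' barriers are counted from the reactant at its lowest located minimum.

The oxazol-2-yl member's barrier stands at 40.1 kcal/mol and the 4-(methoxycarbonyl)phenyl member's at 42.4 kcal/mol in the gas phase, a gap of 2.3 kcal/mol with the oxazol-2-yl member as the lower.

In a conductor-like polarizable continuum model of acetonitrile the barrier is 40.6 kcal/mol for the oxazol-2-yl member and 42.9 kcal/mol for the 4-(methoxycarbonyl)phenyl member, a gap of 2.3 kcal/mol with the oxazol-2-yl member as the lower.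

The oxazol-2-yl member's barrier moves by +0.5 kcal/mol from the gas phase to the conductor-like model of acetonitrile, the 4-(methoxycarbonyl)phenyl member's by +0.5 kcal/mol; the gap, the 4-(methoxycarbonyl)phenyl member's barrier less the oxazol-2-yl member's, stays at +2.3 kcal/mol: no move, to the tenth.

For the 134 pairs counted in this class, which 132 reactions make up, the sizes of the moves have these medians: 0.5 kcal/mol for a barrier, 0.2 kcal/mol for a gap; for eight of ten gaps the move is 0.4 kcal/mol or less; counted over the 17 pairs whose gap is called in the gas phase: the same order in the conductor-like model of acetonitrile in 9, the other order in none, too close to call in 8; this pair is one of those counted.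

Should a further pair of this class come up, what the gap is in the gas phase serves as the estimate in the conductor-like model of acetonitrile, and 0.4 kcal/mol is what eight of ten keep within; a barrier by itself moves by 0.5 kcal/mol in the median, at least twice as far as a gap (0.2 kcal/mol); none of these numbers says how accurate the continuum model is.

Here the gap moves by 0.0 kcal/mol and so lies within the 0.4 kcal/mol that eight of ten keep; the order of the two holds, with the oxazol-2-yl member the lower in the gas phase as in the conductor-like model of acetonitrile.

How often such an estimate holds was counted on some computed cases of the class; for further cases it may hold less often.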